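I start at the reactant end of the path, with every atom where the drawing puts it. The step as drawn is `COC/[C:10](=[CH:8]/[CH-:5][N+:6](C)=[CH2:2])[CH3:9]>>COC[C:10](/[CH:8]=[CH:5]\[N:6](C)[CH3:2])=[CH2:9]`. I read the left side first. C2 is a methylene carbon, double-bonded to N6. N6 carries the formal positive charge and a methyl group of its own. C5 is bonded to N6 and carries the formal negative charge. C5 is joined to C8, and C8 is double-bonded to C10. C10 holds two further groups: the methoxymethyl group and the methyl carbon C9. H9 is one of the three hydrogens on C9. As drawn, from left to right, this step is a [1,6] shift of hydrogen from a methyl group, cis to the dipole on the far carbon of the vinyl group, to the methylene end of a vinyl azomethine ylide, giving an N-methyl-1-aminodiene.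

Now I go through the right side, atom by atom. The former H9 sits on C2, and C2 is now a second methyl group on N6. C9 is now a methylene end, double-bonded to C10. N6 and C5 carry no formal charge on this side. That settles the bonds. H9-C2 forms. H9-C9 breaks. C9-C10 rises to a double bond. C8-C5 rises to a double bond. C10-C8 drops to a single bond. N6-C2 drops to a single bond. The chain between the two carbons that trade H9 runs C9, C10, C8, C5, N6, C2. I commit to this reading before any number.

I need my terms fixed now. The level is B3LYP-D3(BJ)/def2-SVP in the gas phase, the energies are given in electronic energy and a barrier is counted from the minimum at the reactant end of the path, unless something else is named. Bond orders are Wiberg bond orders in the IAO basis.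

I want the saddle point next. Where does the transition state lie? The transition state comes at 45% of the stretch of the path in which the bonds change. I look at H9 there, between C9 and C2: at 45% of the stretch of the path in which the bonds change, the electronic energy at B3LYP-D3(BJ)/def2-SVP in the gas phase is 4.5 kcal/mol above the minimum at the reactant end of the path, with H9-C2 at 1.51 Å (bond order 0.35), H9-C9 at 1.28 Å (0.58). How high is the barrier? The calculation gives a barrier of 4.5 kcal/mol above the minimum at the reactant end of the path, in electronic energy at B3LYP-D3(BJ)/def2-SVP in the gas phase. Beside it stands a barrier of 7.4 kcal/mol above the minimum at the reactant end of the path, in electronic energy at ωB97M-V/def2-TZVP//B3LYP-D3(BJ)/def2-SVP in the gas phase. How far have H9-C2 and H9-C9 come at the transition state? Early or late is judged here by the bond orders: on average the two forming and breaking bonds have come 36% of their way at the transition state (early under 40%, late over 60%), which makes it early; the place on the way, in per cent of the stretch, is a second measure. The path has a single stage.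

I stay with H9-C2 and H9-C9: at 77% of the stretch of the path in which the bonds change, the electronic energy at B3LYP-D3(BJ)/def2-SVP in the gas phase is 9.8 kcal/mol below the minimum at the reactant end of the path, with H9-C2 at 1.12 Å (bond order 0.83), H9-C9 at 1.75 Å (0.11). At 77% of that stretch the path is not yet at its end: the energy there lies 11.3 kcal/mol above the minimum at the product end of the path. For the whole step I take a -21.1 kcal/mol reaction energy between the minima at the two ends of the path, in electronic energy at B3LYP-D3(BJ)/def2-SVP in the gas phase.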